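How close did a forecast made from the bare structures come to the calculation for this step?

We begin with what the forecaster could see, and what not. It saw the structures, the bonds that change, the level and the medium, and it saw no number of the calculation. The step as drawn is `COC(OC)[C@H:2]1[CH:3]=[C:9](OC)[C:5]1=O>>COC(OC)/[CH:2]=[CH:3]/[C:9](OC)=[C:5]=O`.

The step drawn here, read from left to right, is an electrocyclic ring opening of a cyclobutenone to a vinylketene.

Let us read the drawing first. The reactant is a four-membered carbon ring. C5 bears the ketone oxygen, C9 bears a methoxy group, and C2 bears a carbon with two methoxy groups. C3 carries a hydrogen and is doubly bonded to C9. On the way to the product, C5-C2 breaks, C5-C9 rises to a double bond, C3-C2 rises to a double bond, and C9-C3 drops to a single bond.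

From here the forecaster had to reason. It expected the methoxy group on C9 to donate into the developing ketene. The forecaster reasoned that the acetal carbon on C2 would rotate outward with no penalty. It expected the ketone oxygen at C5 to accept electron density as the bond stretched, and it reasoned that this would ease the opening. The forecaster concluded that the barrier would sit below that of a hydrocarbon reference.

For the geometry, the forecaster expected C5-C2 to be stretched but unsevered at the transition state. The forecaster pictured a ring that would be only partly opened, with the new double bond between C2 and C3 partly formed. It expected the opening to release energy, and it reasoned that this would place the transition state before the midpoint. The forecaster concluded that the transition state would be early.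

Now we can turn to the calculation, one item at a time. Barriers are counted from the minimum at the reactant end of the path; unless something else is named they are given in free energy (harmonic, 1 M), in the gas phase, at ωB97M-V/def2-TZVP//B3LYP-D3(BJ)/def2-SVP. The path has a single stage.

How high is the climb? The calculation gives a barrier in free energy (harmonic, 1 M) above the minimum at the reactant end of the path at ωB97M-V/def2-TZVP//B3LYP-D3(BJ)/def2-SVP in the gas phase that comes to 28.7 kcal/mol. The blind forecast of 25.0 kcal/mol for the barrier in free energy (harmonic, 1 M) above the minimum at the reactant end of the path at ωB97M-V/def2-TZVP//B3LYP-D3(BJ)/def2-SVP in the gas phase came out 3.7 kcal/mol too low. Next comes a reaction energy in free energy (harmonic, 1 M) between the minima at the two ends of the path at ωB97M-V/def2-TZVP//B3LYP-D3(BJ)/def2-SVP in the gas phase that comes to 8.8 kcal/mol. The blind forecast that the opening would release energy does not hold at this level: between these minima the step is uphill.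

What about the ring bond that opens? The optimised structures have C5-C2 at 1.57 Å at the reactant end of the path and C5-C2 at 2.20 Å at the transition state. The forecast of 2.10 Å for C5-C2 came out 0.10 Å too short, which counts as a hit.

That leaves the look of the saddle point. For this question, the bond orders are of Wiberg's kind, in the IAO basis and the charges are IAO charges, at B3LYP-D3(BJ)/def2-SVP. The charge at one end of the opening bond stands at 0.34 e on C5 at the reactant end of the path and 0.32 e on C5 at the transition state. The other end has -0.17 e on C2 at the reactant end of the path and -0.22 e on C2 at the transition state.

How far have the bonds come? The saddle point shows a C5-C2 bond order of 0.39, beside a C5-C9 bond order of 1.28. The remaining pair stands at a C3-C2 bond order of 1.36 and a C9-C3 bond order of 1.37. C5-C2 has made 62% of its change in bond order. The blind forecast that the transition state would be early does not hold: the saddle point is late.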